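`C[C:3](C)=[CH:8]N.N=[C:5]=[O:7]`

Two methyl groups stand on C3 and an amino group on C8 in the reaction `C[C:3](C)=[CH:8]N.N=[C:5]=[O:7]>>[H]/N=[C:5]1/[O:7][C:3](C)(C)[C@H:8]1N`. A carbon-carbon bond forms, a carbon-oxygen bond forms, a carbon-carbon double bond becomes a single bond and a carbon-oxygen double bond becomes a single bond: this pattern the step shares with the other members of its class, steps that start from two molecules, all from a public data set, all recomputed at one level. The sorting looks at the changing bonds and at which of them share an atom, at nothing beyond in the molecules; the members hold up to 10 non-hydrogen atoms. One reactant, `C[C:3](C)=[CH:8]N`, is an alkene: C3 and C8 are the two ends of its double bond, C3 carries both methyl groups and no hydrogen, and C8 carries the amino group and one hydrogen. The other reactant, `N=[C:5]=[O:7]`, is isocyanic acid, a chain of three heavy atoms with C5 in the middle, doubly bonded on one side to O7 and on the other to a nitrogen that bears one hydrogen. The new bond C8-C5 joins the amino-bearing end of the alkene to the middle carbon of its partner, and the new bond C3-O7 joins the dimethyl end to the oxygen. C3-C8 drops to a single bond, and C5-O7 drops to a single bond. At the saddle point the reacting atoms C3, C8, C5 and O7 make up a ring of four atoms. The product `[H]/N=[C:5]1/[O:7][C:3](C)(C)[C@H:8]1N` holds a four-membered ring of one oxygen and three carbons. In it C3 now bears O7, C8 and the two methyl groups; C8 is a stereocentre bearing the amino group, a hydrogen, C3 and C5; and C5 bears O7, C8 and an exocyclic imine nitrogen with its hydrogen. One level throughout, B3LYP-D3(BJ)/def2-SVP, geometries and harmonic frequencies included; 298.15 K, ideal gases at 1 atm each; in this class two molecules meet at the saddle point; each barrier is taken from the separated molecules. From electronic to Gibbs free energy a barrier adds three changes: zero-point energy, thermal enthalpy, and entropy times minus the temperature. For this step the calculation gives 45.2 kcal/mol in electronic energy and 58.3 kcal/mol in free energy: its correction is +13.1 kcal/mol. By itself the entropy term is +13.0 kcal/mol: two molecules that moved freely are one unit at the saddle point, and that motion is now vibration. Over 181 counted steps of the class: a median correction of +13.7 kcal/mol, +12.1 kcal/mol to +15.3 kcal/mol for four in five; this step's correction lies inside that range. With 13.7 kcal/mol added, the electronic barrier met the barrier in free energy within 1.6 kcal/mol in at least four of five counted steps; the same serves for a further step of the class. On this step the rule predicts 58.9 kcal/mol, the calculation finds 58.3 kcal/mol, 0.6 kcal/mol away, inside the margin.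

How often such an estimate holds was counted on some computed cases of the class; for further cases it may hold less often.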